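`C1CCC(C2([S@@H+:6][SiH2-:2])CC2)C1`

Sulfur S6 in the reactant carries three groups as drawn: the hydrogen H6, the silicon Si2 and a quaternary carbon of a cyclopropane ring, and this ring carbon also bears a cyclopentyl group. The reaction as drawn is `C1CCC(C2([S@@H+:6][SiH2-:2])CC2)C1>>C1CCC(C2([S:6][SiH3:2])CC2)C1`. As drawn, from left to right, this step is a shift of a hydrogen from sulfur to silicon in the Lewis adduct of a silylene with a single thiol molecule, the second half of the insertion into the S-H bond, computed in the gas phase. S6 bears a formal positive charge and its neighbour Si2 a formal negative charge. Besides the single bond to S6, Si2 carries two hydrogens and no further group. The ring carbon attached to S6 belongs to a three-membered ring whose other two atoms are methylene carbons, and the cyclopentyl group on it is a saturated five-membered ring joined through one of its carbons. Two changes are drawn, both at H6: the S6-H6 bond breaks and a new Si2-H6 bond forms. The two atoms between which H6 changes partner are directly bonded to each other. In the product, Si2 bears three hydrogens, S6 bears two single bonds, one to Si2 and one to the ring carbon, and neither atom has a formal charge. The two barriers are taken from the reactant at its lowest located minimum; one level serves throughout, B3LYP-D3(BJ)/def2-SVP, for geometries and harmonic frequencies too; free energies are for an ideal gas at 1 atm, 298.15 K; in this class one molecule passes through the saddle point. Zero-point energy, thermal enthalpy and entropy all change on the way up; the first two changes, and minus the temperature times the third, make the electronic barrier a free energy of activation. This step's barrier goes from 16.9 kcal/mol in electronic energy to 14.6 kcal/mol in free energy: by -2.3 kcal/mol. A median correction of -2.2 kcal/mol comes from 141 counted steps of the class; the range -2.8 kcal/mol to -1.7 kcal/mol covers four of five; the step told here lies inside that range. The electronic barrier of a further step, lowered by 2.2 kcal/mol, estimates the barrier in free energy; the margin, 0.6 kcal/mol, was enough for at least four in five counted steps. On this step the rule predicts 14.7 kcal/mol, the calculation finds 14.6 kcal/mol, 0.1 kcal/mol away, inside the margin.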